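You ask: how high is the barrier for this tetrazole, and which of the possible numbers deserves that name?

Let us begin with the drawing: `CC(C)[c:8]1[n:6][n:9][n:4](C)[n:7]1>>CC(C)[C:8]#[N+:7][N-:4]C.[N:6]#[N:9]`. An isopropyl group sits on C8, and a methyl group sits on N4. The ring has five atoms, C8 and four nitrogens. Two ring bonds must break, C8-N6 and N4-N9. N6-N9 rises to a triple bond, and N6 and N9 leave as `N#N`. C8-N7 rises to a triple bond in the drawn product `C[N-][N+]#CC(C)C`.

The step drawn here, read from left to right, is a loss of dinitrogen from a 2,5-disubstituted tetrazole to a nitrile imine.

Before any calculation, a forecaster looked at these structures alone. The forecaster reasoned that both ring bonds would stretch in concert. It judged that the two alkyl groups would give only weak help to the dipole. The forecaster reasoned that the barrier would be set by that joint stretching. It thought that the new triple bond would release a great deal of energy. It also reasoned that the two extra ring bonds and a charge-separated dipole would cost more, so the balance should land uphill.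

Now to the calculation, and to your question about the name: what follows is electronic energy at ωB97M-V/def2-TZVP on geometries from B3LYP-D3(BJ)/def2-SVP in the gas phase wherever nothing else is named, with each barrier counted from the reactant at its lowest located minimum. The starting figure for this saddle point is a barrier of 51.0 kcal/mol in electronic energy above the reactant at its lowest located minimum at ωB97M-V/def2-TZVP//B3LYP-D3(BJ)/def2-SVP in the gas phase. The blind forecast of 46.0 kcal/mol for the barrier in electronic energy above the reactant at its lowest located minimum at ωB97M-V/def2-TZVP//B3LYP-D3(BJ)/def2-SVP in the gas phase lies 5.0 kcal/mol under the calculated value.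

One saddle point can carry several correct numbers, so let us walk through them one kind of energy at a time. The next rung is a barrier of 47.2 kcal/mol in electronic energy with zero-point energy above the reactant at its lowest located minimum at ωB97M-V/def2-TZVP//B3LYP-D3(BJ)/def2-SVP in the gas phase. Enthalpy comes after it, with a barrier of 47.9 kcal/mol in enthalpy above the reactant at its lowest located minimum at ωB97M-V/def2-TZVP//B3LYP-D3(BJ)/def2-SVP in the gas phase.

The free energy of activation is the free-energy difference between the saddle point and the reactant, the quantity that enters the rate constant of the step. Here the calculation arrives at a barrier of 46.7 kcal/mol in free energy (harmonic, 1 atm) above the reactant at its lowest located minimum at ωB97M-V/def2-TZVP//B3LYP-D3(BJ)/def2-SVP in the gas phase. Going from electronic energy to free energy (harmonic, 1 atm) at B3LYP-D3(BJ)/def2-SVP in the gas phase lowers the barrier, counted from the reactant at its lowest located minimum, by 4.3 kcal/mol. A separate treatment of the low modes gives a barrier of 46.6 kcal/mol in free energy (low modes after Grimme, 1 atm) above the reactant at its lowest located minimum at ωB97M-V/def2-TZVP//B3LYP-D3(BJ)/def2-SVP in the gas phase. The change of standard state comes last, with a barrier of 46.7 kcal/mol in free energy (harmonic, 1 M) above the reactant at its lowest located minimum at ωB97M-V/def2-TZVP//B3LYP-D3(BJ)/def2-SVP in the gas phase and a barrier of 46.6 kcal/mol in free energy (low modes after Grimme, 1 M) above the reactant at its lowest located minimum at ωB97M-V/def2-TZVP//B3LYP-D3(BJ)/def2-SVP in the gas phase.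

Where does the count begin? The minimum at the reactant end of the path is a starting point of its own, and from there the calculation has a barrier of 51.0 kcal/mol in electronic energy above the minimum at the reactant end of the path at ωB97M-V/def2-TZVP//B3LYP-D3(BJ)/def2-SVP in the gas phase.

That leaves the destination of the step. The path ends with a 26.6 kcal/mol reaction energy in electronic energy between the minima at the two ends of the path at ωB97M-V/def2-TZVP//B3LYP-D3(BJ)/def2-SVP in the gas phase. The geometry level has a 25.1 kcal/mol reaction energy in electronic energy between the minima at the two ends of the path at B3LYP-D3(BJ)/def2-SVP in the gas phase. The separated products show a 28.3 kcal/mol reaction energy in electronic energy between the separate, relaxed molecules of the two sides at ωB97M-V/def2-TZVP//B3LYP-D3(BJ)/def2-SVP in the gas phase. The blind forecast of 17.0 kcal/mol for the reaction energy in electronic energy between the separate, relaxed molecules of the two sides at ωB97M-V/def2-TZVP//B3LYP-D3(BJ)/def2-SVP in the gas phase lies 11.3 kcal/mol under the calculated value.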